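What can the drawing settle before any number is asked for? The reactant `C[SiH](C)[C@H]1C=CC=C1c1ccc(Cl)cc1` is a five-membered carbon ring with one saturated corner. In labelled form, `C[SiH:3](C)[C@H:4]1[CH:2]=[CH:5][CH:9]=[C:6]1c1ccc(Cl)cc1`, that corner is C4, which carries a hydrogen and the silyl group. Si3 bears two methyl groups and a hydrogen. C4 has two ring neighbours. C2 bears a hydrogen, and C6 bears the para-chlorophenyl group. C2 is double-bonded to C5, C6 is double-bonded to C9, and a single bond joins C5 and C9.

Where can Si3 go? Either neighbour of C4 can receive it. On path 1, Si3-C2 forms and Si3-C4 breaks. C4-C6 rises to a double bond, C5-C9 rises to a double bond, C2-C5 drops to a single bond and C9-C6 drops to a single bond. On path 2, Si3-C6 forms and Si3-C4 breaks. C4-C2 rises to a double bond, C9-C5 rises to a double bond, C6-C9 drops to a single bond and C5-C2 drops to a single bond. The product of path 1, `C[SiH:3](C)[C@H:2]1[CH:5]=[CH:9][C:6](c2ccc(Cl)cc2)=[CH:4]1`, has the para-chlorophenyl group on C6, and C6 is double-bonded to C4. The product of path 2, `C[SiH:3](C)[C:6]1(c2ccc(Cl)cc2)[CH:4]=[CH:2][CH:5]=[CH:9]1`, has Si3 and the para-chlorophenyl group on the same carbon, C6.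

What would one expect from these structures alone? The forecaster pictured path 1 as the plain case. It reasoned that path 1 would leave the aryl ring conjugated with the diene. It reasoned that path 2 would force the silyl group onto the carbon that already holds the aryl ring. The forecaster expected that the aryl ring would lose its conjugation as that bond formed. The forecaster expected that path 1 would have the lower barrier.

Now the two barriers. Barriers are counted from the reactant at its lowest located minimum; unless something else is named they are given in electronic energy, in the gas phase, at ωB97M-V/def2-TZVP//B3LYP-D3(BJ)/def2-SVP. The blind forecast that path 1 would have the lower barrier does not hold: the barrier in electronic energy above the reactant at its lowest located minimum at ωB97M-V/def2-TZVP//B3LYP-D3(BJ)/def2-SVP in the gas phase on path 1, 14.1 kcal/mol, and that on path 2, 14.9 kcal/mol, are about the same.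

What is the exact gap? The barrier in electronic energy above the reactant at its lowest located minimum at ωB97M-V/def2-TZVP//B3LYP-D3(BJ)/def2-SVP in the gas phase of path 2 and that of path 1 lie 0.8 kcal/mol apart, which counts as about the same. Path 1 and path 2 lie too close to name a winner.

What of the products themselves? The reaction energy in electronic energy between the separate, relaxed molecules of the two sides at ωB97M-V/def2-TZVP//B3LYP-D3(BJ)/def2-SVP in the gas phase on path 1, 1.2 kcal/mol, is lower than that on path 2, 5.2 kcal/mol.

The next thing to know is what the two transition states look like. The bond orders are of Wiberg's kind, in the IAO basis and the charges are IAO charges, at B3LYP-D3(BJ)/def2-SVP. The transition state is central in both paths.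

Does one of the two bonds at Si3 run ahead of the other? Si3-C4 and Si3-C2 are about equally far along at the transition state of path 1. Turning to the other path, at the transition state of path 2, Si3-C4 and Si3-C6 are about equally far along.

Do the two saddle points differ in progress or in the charges at the migrating group and its origin? The two paths are about the same in the mean share of their change in bond order that the two forming and breaking bonds have made, the charge on Si3, the charge on C4 and the synchronicity, all at the transition state.

That leaves the receiving carbon, which bears a hydrogen on one path and the para-chlorophenyl group on the other. The calculation assigns a charge of -0.24 e on C2 at the transition state of path 1, and it assigns a charge of -0.09 e on C6 at the transition state of path 2.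

One check remains, with the energies taken at the level that produced the geometries. The barrier in electronic energy above the reactant at its lowest located minimum at B3LYP-D3(BJ)/def2-SVP in the gas phase on path 1, 16.0 kcal/mol, and that on path 2, 16.9 kcal/mol, are about the same.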